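How high is the barrier for this step? Turn to the drawing before you reach for any figure.

`[CoH:1]<-1(<-[C-]#[O+])(<-[C-:5]#[O+])(<-[CH2:4]=[CH:3]1c1c(-c2cc3ccccc3c(=O)n2CC=C)ccc(OC)c1)<-[C-]#[O+]>>[Co:1](<-[C-]#[O+])([CH2:4][CH2:3]c1c(ccc(c1)OC)-c1n(c(=O)c2c(cccc2)c1)CC=C)(<-[C-:5]#[O+])<-[C-]#[O+]`

What sits on the metal? In the starting complex Co1 carries three carbon monoxide ligands. Co1 also holds H1 and the alkene C3-C4, and C3 bears an aryl ring. That ring carries a methoxy group and an isoquinolone with an allyl group on its nitrogen. The alkene starts lined up with the bond from Co1 to H1. At the start C5 stands opposite H1 on Co1, and at the end it stands beside H1. What happens next? The step is a hydride shift from cobalt to the inner carbon of a bound alkene. C3-H1 forms while Co1-H1 and Co1-C3 turn into an agostic contact. At the end H1 and C3 are held by Co1 in an agostic contact, which the drawing leaves out. Both energies and geometries were computed with OrbMol v2, which is a neural network potential; OrbMol v2 imitates ωB97M-V/def2-TZVPD, and a small network trained at that level on similar steps corrected energies and geometries alike. One arrangement of the ligands was computed. All three points were treated as singlets. No other reactive group of the molecule was tried.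

The forecaster saw the structures, the type of step, the method and a remark on the start, and no number. The forecaster reasoned that the strongly accepting carbonyl ligands left the hydride not very electron-rich, yet mobile, and it judged that the alkene needed little reorganisation to insert. It expected the ligand opposite the hydride to weaken the metal-hydrogen bond and help the migration. It reasoned that hydrogen was going to the more crowded carbon, that the alkene lost its conjugation with the electron-rich ring, and that the lactam added some twisting strain, and it expected a barrier moderately higher than for a simple alkene, though still a small one. For the product it judged that a primary alkyl on a metal short of a filled shell paid a price, which the new carbon-hydrogen bond and a strong metal-carbon bond to an unhindered carbon repaid, with further help from an agostic hydrogen on C3 or a weak contact from a nearby ring. It concluded that the step ran mildly downhill. It pictured the saddle point as a tight arrangement of metal, hydrogen and both alkene carbons with strong agostic character, the metal-hydrogen bond only slightly stretched and the new carbon-hydrogen contact long but clearly bonding.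

What did the calculation give? Numbers mean gas-phase electronic energy, measured from the starting form. It found a saddle point 3.0 kcal/mol above the start. The barrier is that of a single initial conformer. The guess for the barrier, 9.0 kcal/mol, came out 6.0 kcal/mol too high. Where does the step end? The step ends 6.6 kcal/mol below its start. The forecast of -6.0 kcal/mol for end minus start came out 0.6 kcal/mol too high. In one direction, forward or back, the barrier is near the error of the method. Electronic energies include no zero-point energy, while a hydrogen moves in this step.

Where is the hydrogen at the transition state? At the transition state C3-H1 is 1.63 Å, in the product form 1.15 Å. For C3-H1 at the saddle point the forecast was 1.62 Å, 0.01 Å too short. Co1-H1 stands at 1.50 Å at the saddle point, against 1.48 Å in the reactant form and 1.77 Å in the product form. For Co1-H1 in the transition structure the forecast came to 1.53 Å, 0.03 Å too long. And the carbons? In the reactant form Co1-C3 is 2.25 Å, at the transition state 2.15 Å, in the product form 2.24 Å. Co1-C4 is 2.07 Å at the saddle point and 1.96 Å in the product form. In the reactant form C3-C4 is 1.36 Å, at the saddle point 1.40 Å, in the product form 1.51 Å. The angle Co1-H1-C3 is 87° in the transition structure, and the angle C4-Co1-H1 is 88° at the saddle point. Which carbon ends on cobalt was set by the drawing and not found by the calculation.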